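The forecaster thought first of which ends of the two molecules must meet. The step as drawn is `CN(C)C(=O)[C:3]#[N+:2][S-:7].CC(C)(C)[C:5]#[CH:6]>>CN(C)C(=O)[c:3]1[n:2][s:7][c:5](C(C)(C)C)[cH:6]1`. As drawn, from left to right, this step is a 1,3-dipolar cycloaddition of a nitrile sulfide to an alkyne. Partner A is `CN(C)C(=O)[C:3]#[N+:2][S-:7]`, which bears N2, C3 and S7, and partner B is `[CH:6]#[C:5]C(C)(C)C`, which bears C5 and C6.

What can be read off the drawing? Two bonds form, C3-C6 and S7-C5, and the product is a five-membered ring. The dimethylamide group stands on C3, the tert-butyl group stands on C5, and S7 is bonded to N2. What has to be known next is how long those two contacts are at the saddle point, how high that saddle point lies, and where on the path it sits.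

On the lengths, the forecaster reasoned that carbon is small and that the orbital match is best at the C3-C6 end, so that contact should be the shorter one. It argued that sulfur is large and soft and bonds from farther away, so the S7-C5 distance should stay noticeably longer. On the height, the forecaster judged the dipole reactive and short-lived, and it inferred its barrier from that. On the position, the forecaster reasoned that the product gains an aromatic ring and that the step should be strongly exothermic. It concluded that the saddle point should sit early, with both bonds still long.

How many stages does the path have? The path has a single stage. What does the climb cost, then? One convention comes before any energy: unless something else is named, an energy here is an electronic energy at ωB97M-V/def2-TZVP on geometries from B3LYP-D3(BJ)/def2-SVP in the gas phase, and a barrier is counted from the separated molecules. Between the two ends of the step lies a reaction energy of -88.6 kcal/mol in electronic energy between the separate, relaxed molecules of the two sides at ωB97M-V/def2-TZVP//B3LYP-D3(BJ)/def2-SVP in the gas phase. And the pass itself? The calculation gives the step a 9.7 kcal/mol barrier in electronic energy above the separated molecules at ωB97M-V/def2-TZVP//B3LYP-D3(BJ)/def2-SVP in the gas phase. The blind forecast of 13.0 kcal/mol for the barrier in electronic energy above the separated molecules at ωB97M-V/def2-TZVP//B3LYP-D3(BJ)/def2-SVP in the gas phase came out 3.3 kcal/mol too high.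

Now the two contacts at the saddle point, one at a time. The optimised structure has a C3-C6 distance of 2.21 Å at the transition state. The forecast of 2.27 Å for C3-C6 came out 0.06 Å too long, which counts as a hit. The sulfur end of the pair shows an S7-C5 distance of 2.96 Å. The forecast of 2.55 Å for S7-C5 came out 0.41 Å too short. What do these contacts have to reach? The closed ring has a C3-C6 distance of 1.43 Å at the product end of the path and an S7-C5 distance of 1.74 Å.

Has charge passed between the partners on the way up? The bond orders are of Wiberg's kind, in the IAO basis and the charges are IAO charges, at B3LYP-D3(BJ)/def2-SVP. The partners carry a net charge of 0.00 e on partner A at the transition state and a net charge of 0.00 e on partner B at the transition state. The sulfur atom, S7, carries a charge of -0.06 e on S7 at the reactant end of the path and a charge of 0.01 e on S7 at the transition state. Which pair of frontier orbitals stands closer? The gap from the HOMO of partner B to the LUMO of partner A at B3LYP-D3(BJ)/def2-SVP, 5.4 eV, is smaller than the gap from the HOMO of partner A to the LUMO of partner B at B3LYP-D3(BJ)/def2-SVP, 7.6 eV. Behind that gap stand the HOMO of partner B at -7.3 eV at B3LYP-D3(BJ)/def2-SVP and the LUMO of partner A at -1.9 eV at B3LYP-D3(BJ)/def2-SVP.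

How far have the bonds come at the saddle point? The forming pair shows C3-C6 with a bond order of 0.26 at the transition state and S7-C5 with a bond order of 0.19. The old multiple bonds show C3-N2 with a bond order of 2.17 and C6-C5 with a bond order of 2.61. C3-C6 stands at 21% of its change in bond order, and S7-C5 stands at 16% of its change in bond order. On average the two forming bonds stand at 19% of their change in bond order, with a synchronicity of 0.86 at the transition state. The blind forecast that the transition state would be early holds: the saddle point is early.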